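`N#C[C:2]([CH:5]=[CH2:1])=[CH2:3].C=CC(=O)[CH:6]=[CH2:8]`

I start with the bonds. C1-C8 forms. C3-C6 forms. Those are the two new single bonds, and they join the two molecules into a carbocycle.

The diene is `C=CC(=C)C#N`, with labels `N#C[C:2]([CH:5]=[CH2:1])=[CH2:3]`. C1 and C3 are its two methylene ends. C2 carries the cyano group. C5 stands between C1 and C2. The other molecule is `C=CC(=O)C=C`, with labels `C=CC(=O)[CH:6]=[CH2:8]`. It reacts through one vinyl group only, C6 and C8. C6 is bonded to the carbonyl carbon. C8 is the methylene end. The second vinyl group stays as it is.

Now the bonds that stay but change. C1-C5 drops to a single bond. C2-C3 drops to a single bond. C8-C6 drops to a single bond. C5-C2 rises to a double bond. I write the product down: `C=CC(=O)[C@@H:6]1[CH2:8][CH2:1][CH:5]=[C:2](C#N)[CH2:3]1`. The cyano group stands on the ring's double bond, and the ketone side chain hangs on C6, next to C3.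

At the saddle point the reacting atoms form a ring of six atoms. The diene is s-cis there, and the approach is exo. I commit to that shape and move on.

Before any energy I fix my convention: energies are given in electronic energy at B3LYP-D3(BJ)/def2-SVP in the gas phase, unless something else is named, and a barrier is counted from the separated molecules. The saddle point and the minima on both sides were optimised at B3LYP-D3(BJ)/def2-SVP. Every other level is a single point on those structures.

My questions are these. How high is the barrier at the level of the geometries? What does each of the other levels give for the same saddle point? By how much does each one differ from the starting value?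

I take the barriers as a set: keeping the structures of the saddle point and of the minima on both sides as B3LYP-D3(BJ)/def2-SVP gave them, the barrier in electronic energy above the separated molecules in the gas phase is 8.0 kcal/mol at B3LYP-D3(BJ)/def2-SVP, 16.2 kcal/mol at B3LYP/6-31G(d), 10.3 kcal/mol at M06-2X/6-31G(d), 14.5 kcal/mol at ωB97M-V/def2-TZVP and 14.9 kcal/mol at ωB97X-D/def2-TZVP.

Next the reaction energies, in the same order of levels. The starting level yields a -48.3 kcal/mol reaction energy in electronic energy between the separate, relaxed molecules of the two sides at B3LYP-D3(BJ)/def2-SVP in the gas phase. I then find a -40.3 kcal/mol reaction energy in electronic energy between the separate, relaxed molecules of the two sides at B3LYP/6-31G(d)//B3LYP-D3(BJ)/def2-SVP in the gas phase. After it stands a -53.3 kcal/mol reaction energy in electronic energy between the separate, relaxed molecules of the two sides at M06-2X/6-31G(d)//B3LYP-D3(BJ)/def2-SVP in the gas phase. The calculation also has a -48.5 kcal/mol reaction energy in electronic energy between the separate, relaxed molecules of the two sides at ωB97M-V/def2-TZVP//B3LYP-D3(BJ)/def2-SVP in the gas phase. The list closes with a -48.8 kcal/mol reaction energy in electronic energy between the separate, relaxed molecules of the two sides at ωB97X-D/def2-TZVP//B3LYP-D3(BJ)/def2-SVP in the gas phase.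

Now the shifts of the barrier against the level of the geometries, one by one. In electronic energy in the gas phase, the change from B3LYP-D3(BJ)/def2-SVP to B3LYP/6-31G(d)//B3LYP-D3(BJ)/def2-SVP raises the barrier, counted from the separated molecules, by 8.3 kcal/mol. In electronic energy in the gas phase, the change from B3LYP-D3(BJ)/def2-SVP to M06-2X/6-31G(d)//B3LYP-D3(BJ)/def2-SVP raises the barrier, counted from the separated molecules, by 2.4 kcal/mol. In electronic energy in the gas phase, the change from B3LYP-D3(BJ)/def2-SVP to ωB97M-V/def2-TZVP//B3LYP-D3(BJ)/def2-SVP raises the barrier, counted from the separated molecules, by 6.6 kcal/mol. In electronic energy in the gas phase, the change from B3LYP-D3(BJ)/def2-SVP to ωB97X-D/def2-TZVP//B3LYP-D3(BJ)/def2-SVP raises the barrier, counted from the separated molecules, by 6.9 kcal/mol.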